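In `C[N+:4](=[CH2:6])[N-:7]C(=O)C(F)(F)F.Cl[C:8]#[CH:3]>>C[N:4]1[CH2:6][CH:3]=[C:8](Cl)[N:7]1C(=O)C(F)(F)F` the bonds to make are C6-C3 and N7-C8, and the bonds to cut back are C6-N4, from double to single, and C3-C8, from triple to double. The step drawn here, read from left to right, is a 1,3-dipolar cycloaddition of an azomethine imine to an alkyne. The left side holds two molecules. The azomethine imine `[CH2:6]=[N+:4](C)[N-:7]C(=O)C(F)(F)F` has a formal positive charge on N4, which also carries a methyl group, and a formal negative charge on N7, which carries the trifluoroacetyl group. C6, at the other end of the double bond from N4, is a methylene end with two hydrogens. The alkyne `[CH:3]#[C:8]Cl` is a two-carbon partner: C8 carries the chlorine atom and C3 carries a hydrogen. The right side holds one molecule, `C[N:4]1[CH2:6][CH:3]=[C:8](Cl)[N:7]1C(=O)C(F)(F)F`, a five-membered ring made up of N4, C6, C3, C8 and N7. The methylene end C6 is now bonded to the hydrogen-bearing carbon C3, and N7, the nitrogen that had the negative charge, to the chlorine-bearing carbon C8. Neither nitrogen carries a formal charge on the right side. For both reaction energies the reactant side's energy is taken off the product side's: a difference between the separate, relaxed molecules of the two sides; throughout this class two molecules become one; geometries, harmonic frequencies and energies are all computed at B3LYP-D3(BJ)/def2-SVP in the gas phase. A correction of +3.9 kcal/mol leads from this step's reaction energy of -62.4 kcal/mol in electronic energy to -58.5 kcal/mol with zero-point energy. Every vibration keeps some energy even at absolute zero, its zero-point energy; two molecules end as one, so free motion has turned into further vibrations, and the product side holds more zero-point energy. Leaving the class aside and counting all 22,029 computed steps in which two molecules become one, none larger than 28 non-hydrogen atoms, the median correction is +4.5 kcal/mol, four in five from +3.4 kcal/mol to +5.6 kcal/mol; a step of an unknown class can go by this: add 4.5 kcal/mol to its electronic reaction energy, give or take 1.1 kcal/mol. That margin comes from the classes counted, most of them cycloadditions, and holds less often outside them. Set apart as this class, 137 counted steps show a median correction of +4.4 kcal/mol, with +4.0 kcal/mol to +4.7 kcal/mol for four in five; the step told here stands under that range. The class's rule gives a further step's reaction energy with zero-point energy as its electronic reaction energy plus 4.4 kcal/mol, give or take 0.4 kcal/mol (how far that range reaches from its median); both margins are on the correction between the two kinds of energy, neither on the level's own error. This step by the coarser rule: -57.9 kcal/mol, against -58.5 kcal/mol from the calculation, a gap of 0.6 kcal/mol, inside that rule's margin of 1.1 kcal/mol. By the class's rule the estimate is -62.4 kcal/mol plus 4.4 kcal/mol, or -58.0 kcal/mol: a gap of 0.5 kcal/mol to the computed -58.5 kcal/mol, outside that rule's margin of 0.4 kcal/mol; on this step the class's rule is the closer of the two.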